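`Cc1nc([N+](=O)[O-])cn1C[C:6](C[NH:5]c1cccc(Cl)c1)=[O:3].[RuH:7]<-1<-2<-3<-4<-56(<-[cH]7[cH]1[cH]5[cH]4[cH]3[cH]72)<-[NH:8](CC[O:4]6)C`

Start with what stays put: the benzene sits on Ru7 on both sides, N8 and O4 both stay on Ru7, and the tether joining them stays whole. The nitroimidazole ring and the chlorophenylamino arm also ride along untouched on the ketone partner, where O3 sits on C6. Here is the step: `Cc1nc([N+](=O)[O-])cn1C[C:6](C[NH:5]c1cccc(Cl)c1)=[O:3].[RuH:7]<-1<-2<-3<-4<-56(<-[cH]7[cH]1[cH]5[cH]4[cH]3[cH]72)<-[NH:8](CC[O:4]6)C>>Cc1nc([N+](=O)[O-])cn1C[C@H:6](C[NH:5]c1cccc(Cl)c1)[OH:3].[Ru:7]<-1<-2<-3<-4<-56(<-[cH]7[cH]1[cH]2[cH]5[cH]3[cH]74)[O:4]CC[N:8]6C`. An arrow in the drawing marks a ligand atom that lends electrons to the metal, and neighbouring carbons with arrows are held side-on as one unit. At the start Ru7 bears benzene and an amino alkoxide, with H7 on the metal and H8 on N8. The step is a transfer of two hydrogens, one from ruthenium and one from nitrogen, to a carbonyl group. In the drawing C6-H7 and O3-H8 form while Ru7-H7 and N8-H8 break. Energies and coordinates were obtained with the neural network potential OrbMol v2. The two drawn molecules lie together as one complex at the start and at the end.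

The forecaster had the drawing, the kind of step, the method and a note on the starting form, and no number. The forecaster read H7 as a hydride and H8 as a protic hydrogen, a pair ready for the carbonyl, with the benzene as a passive, electron-rich cap. It reasoned that O4 pushed electrons into the metal, made H7 more hydridic, and later repaid part of the cost of losing the hydride by donating into the vacant site. It judged C6 unhindered and made more electrophilic by its two flanking electron-withdrawing arms, and it assumed a hydrogen-bonded encounter complex with O3 already held by H8, which together pointed to a small climb. It expected a concerted but asynchronous transfer, hydride first and proton after, with the saddle point early to midway. It also reasoned that turning the carbonyl into an alcohol roughly balanced the cost of taking hydrogen off the complex, that the product alcohol stayed hydrogen-bonded to a basic site, and that the electron-poor ketone helped a little, leaving the step about thermoneutral, perhaps slightly uphill.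

Now the calculated geometry. C6-H7 measures 1.44 Å in the transition structure, and O3-H8 measures 1.79 Å at the saddle. Ru7-H7 is 1.74 Å at the saddle point, and N8-H8 is 1.03 Å at the saddle point. At this saddle point the hydride is the atom that moves, and the proton stays on nitrogen. O3-C6 is 1.26 Å at the saddle point, and Ru7-N8 reads 2.14 Å in the transition state. The angle Ru7-H7-C6 measures 157° in the transition structure, and the angle N8-H8-O3 measures 160° at the transition state. Note one extra contact, from the amine arm to the oxygen on Ru7. At the transition state the contact H5···O4 is 1.9 Å; it is 1.8 Å in the reactant form and 2.3 Å in the product form. No bond lengths are given for the start and the end, as too few were checked. A stop on the way, at an ion pair in which only the hydride has moved, is not ruled out by this method, and it would mean a second saddle point. The guess for C6-H7 in the transition state, 1.55 Å, turned out 0.11 Å too long. For Ru7-H7 in the transition structure the forecast was 1.73 Å, 0.01 Å too short.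

Next, the energies. OrbMol v2 was fitted to ωB97M-V/def2-TZVPD; a small network trained at that level on similar steps corrected its electronic energies. Zero-point energy is not part of the electronic energies, and a hydrogen moves in this step. Energies are gas-phase electronic energy, measured from the starting form. The calculation yields an activation barrier of 11.1 kcal/mol. One arrangement and conformer of the partners was followed, and a lower one is not ruled out. For the barrier the guess stood at 9.0 kcal/mol, 2.1 kcal/mol too low. The second minimum sits 1.3 kcal/mol above the first. The guess for end minus start, 1.0 kcal/mol, came out 0.3 kcal/mol too low.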